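`CC[O:8][C@@:1]1(COC(C)C)[N:9]=[N:5]1`

The bonds at issue are C1-N9 and C1-N5, in the reaction `CC[O:8][C@@:1]1(COC(C)C)[N:9]=[N:5]1>>CC[O:8][C:1]COC(C)C.[N:9]#[N:5]`. Both have to break, and C1 then stays bonded to O8 and to the methylene carbon alone. As drawn, from left to right, this step is a loss of dinitrogen from a diazirine to a carbene.

The reactant holds a three-membered ring of one carbon and two nitrogens. Outside the ring, C1 carries two groups: an ethoxy group, bonded through O8, and a methylene group that leads through an ether oxygen to an isopropyl group. N9-N5 is drawn double in the ring and triple in the departing dinitrogen. O8 is bonded directly to the carbon that gives up both nitrogens. Several questions follow from this drawing. Are the two carbon-nitrogen bonds stretched to the same degree at the saddle point? What has happened by then between the two nitrogens, and between O8 and C1? Where on the path does the saddle point lie, and how high is it?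

The optimised reactant has C1-N9 at 1.46 Å at the reactant end of the path and C1-N5 at 1.47 Å. Along the path, the structure with a single imaginary frequency of 499i cm-1 has C1-N9 at 1.73 Å and C1-N5 at 2.03 Å at the transition state. How does the motion of that mode divide between the two bonds? C1-N9 makes up 41% of the stretching of the two breaking bonds in the imaginary mode, and C1-N5 makes up 59% of the stretching of the two breaking bonds in the imaginary mode.

Bond orders can put numbers on the progress of each bond. The charges are IAO charges and the bond orders are of Wiberg's kind, in the IAO basis, at B3LYP-D3(BJ)/def2-SVP. The two ring bonds appear as C1-N9 with a bond order of 0.66 at the transition state and C1-N5 with a bond order of 0.49. C1-N9 has covered 29% of the way to its product bond order, and C1-N5 has covered 46% of the way to its product bond order. The two breaking bonds have made 38% of their change in bond order on average. The calculation assigns the step a synchronicity of 0.78 at the transition state. And the other two bonds? The same structure has N9-N5 with a bond order of 2.34 at the transition state and O8-C1 with a bond order of 1.28. What charge does the ring carbon carry along the way? The calculation places a charge of 0.31 e on C1 at the reactant end of the path and a charge of 0.15 e on C1 at the transition state.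

Now the position and shape of the path. The path runs in one stage, and this is an early transition state.

That leaves the energies. For these, energies are given in electronic energy with zero-point energy at ωB97M-V/def2-TZVP//B3LYP-D3(BJ)/def2-SVP in the gas phase, unless something else is named, and a barrier is counted from the reactant at its lowest located minimum. For this step the calculation gives a barrier above the reactant at its lowest located minimum, in electronic energy with zero-point energy at ωB97M-V/def2-TZVP//B3LYP-D3(BJ)/def2-SVP in the gas phase that comes to 25.6 kcal/mol. How far does a continuum medium move the barrier? At B3LYP-D3(BJ)/def2-SVP, in electronic energy, the SMD (solvation model based on density) continuum model of acetonitrile in place of the gas phase moves the barrier, counted from the reactant at its lowest located minimum, by 0.3 kcal/mol, which counts as about the same. And where does the step end? The two separate products stand at a reaction energy between the separate, relaxed molecules of the two sides, in electronic energy with zero-point energy at ωB97M-V/def2-TZVP//B3LYP-D3(BJ)/def2-SVP in the gas phase that comes to -5.2 kcal/mol.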